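Notes for later, groups first, off the drawing `COC(=O)[C:8]1=[C:9](C2OCCO2)[CH2:7][S:4](=O)(=O)[CH2:6]1>>COC(=O)[C:8]([C:9](C1OCCO1)=[CH2:7])=[CH2:6].O=[S:4]=O`: the methyl ester group stands on C8, a dioxolane ring stands on C9 through its carbon between the two oxygens, and S4 carries two oxo oxygens. As drawn, from left to right, this step is a cheletropic loss of sulfur dioxide from a 3-sulfolene to a diene. The reactant `COC(=O)[C:8]1=[C:9](C2OCCO2)[CH2:7][S:4](=O)(=O)[CH2:6]1` is a five-membered ring of one sulfur atom and four carbons, with one carbon-carbon double bond in it. C6 and C7 are the two methylene carbons of the ring, each with two hydrogens and each bonded to S4. C6 is the methylene next to the ester-bearing C8, and C7 is the methylene next to C9 with its dioxolane ring, so the two carbon-sulfur bonds are different as drawn. On the right stand two molecules. One is the open-chain diene `[CH2:6]=[C:8]([C:9](=[CH2:7])C1OCCO1)C(=O)OC`, with C6 and C7 as its two methylene ends. The other is sulfur dioxide, `O=[S:4]=O`, which is S4 with its two oxygens. C7-S4 breaks and C6-S4 breaks, and with them the ring is gone. On the product side S4 has no bond to carbon. C7-C9 rises to a double bond. C8-C6 rises to a double bond. C9-C8 drops to a single bond, and it is the link between the two new double bonds of the diene. Energies, geometries and harmonic frequencies alike come from B3LYP-D3(BJ)/def2-SVP, gas phase; in this class one molecule becomes two; each reaction energy is the difference between the separate, relaxed molecules of the two sides: what the product side has, less what the reactant side has; 298.15 K, every species an ideal gas at 1 atm. This step's reaction energy: 10.6 kcal/mol in electronic energy, -6.8 kcal/mol in free energy; the correction is -17.4 kcal/mol. By itself the entropy term is -14.8 kcal/mol: each of the two products has translation and rotation of its own, where the one reactant had a single share; zero-point energy and thermal enthalpy make up the other -2.6 kcal/mol of the correction. Taking every class together, over 8,144 computed steps in which one molecule becomes two, none larger than 24 non-hydrogen atoms, the corrections centre on a median of -15.1 kcal/mol, with four in five between -17.1 kcal/mol and -13.3 kcal/mol; without a class to go by, the estimate is the electronic reaction energy less 15.1 kcal/mol, give or take 2.0 kcal/mol. That margin comes from the steps counted, most of which lose a small molecule, and does not hold for every class: many steps that split a molecule take off about 18 kcal/mol. The 493 steps counted for this class have their median correction at -16.5 kcal/mol, and four in five of the corrections lie between -17.4 kcal/mol and -15.9 kcal/mol; the step told here stands at the lower end of that range. For a further step of the class: take 16.5 kcal/mol off its electronic reaction energy to obtain the one in free energy; margin 0.9 kcal/mol, that range's farthest reach from its median; a margin here is on the correction alone, not on the reaction energy's own accuracy. Worked on this step, the rule by the count of molecules gives -4.5 kcal/mol; computed: -6.8 kcal/mol; 2.3 kcal/mol apart, outside the count's margin of 2.0 kcal/mol. The class's rule, worked likewise: 10.6 kcal/mol less 16.5 kcal/mol gives -5.9 kcal/mol, 0.9 kcal/mol from the computed -6.8 kcal/mol, inside the class's margin of 0.9 kcal/mol; here the class's rule comes nearer. With the geometries unchanged, a better level, ωB97M-V/def2-TZVP, gives this step an electronic reaction energy of +18.0 kcal/mol.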